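Two bonds have to be made in `C[C:6]#[N+:1][CH2-:2].C[CH:4]=[O:3]>>C[C:6]1=[N:1][CH2:2][O:3][C@H:4]1C`: C6-C4 and C2-O3. As drawn, none has to be broken. As drawn, from left to right, this step is a 1,3-dipolar cycloaddition of a nitrile ylide to a carbonyl group.

The new bond C6-C4 joins the carbon that carries a methyl group in the ylide to the carbonyl carbon C4. The new bond C2-O3 joins the methylene end of the ylide, drawn with a formal negative charge, to the carbonyl oxygen. N1 stands between C6 and C2 in `[CH2-:2][N+:1]#[C:6]C` and carries the formal positive charge. C6 and N1 are joined by a triple bond on the left of the arrow and by a double bond on the right. C4-O3 drops to a single bond. In `C[CH:4]=[O:3]`, C4 and O3 are the two atoms that take up the new bonds. C4 carries a hydrogen and a methyl group on both sides of the arrow, and the product is drawn with one defined stereocentre there. Going round the ring, the atoms are C6, N1, C2, O3 and C4, with C4 bonded back to C6. The product `CC1=NCO[C@H]1C` is a five-membered ring with one nitrogen, one oxygen and three carbons, and it carries no formal charge.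

Three matters are open: the place of the transition state on the path, the progress of the forming bonds there, and the height of the barrier. What follows is electronic energy at B3LYP-D3(BJ)/def2-SVP in the gas phase wherever nothing else is named, with each barrier counted from the complex of the two partners. Bond orders are Wiberg bond orders in the IAO basis.

The atoms to look at along the path are C6 with C4 and C2 with O3. At 2% of the stretch of the path in which the bonds change the electronic energy at B3LYP-D3(BJ)/def2-SVP in the gas phase is 1.7 kcal/mol above the complex of the two partners, with C6-C4 at 2.66 Å (bond order 0.09), C2-O3 at 2.97 Å (0.03).

Where does the transition state lie? The transition state lies at 48% of the stretch of the path in which the bonds change. How far have the two forming bonds come at that point? The two forming bonds have made 27% of their change in bond order at the transition state, on average: by that measure (under 40% early, over 60% late) it is early; where it lies on the way, in per cent of the stretch, is another measure. How high does the barrier stand? The climb comes out as a 5.2 kcal/mol barrier in electronic energy above the complex of the two partners at B3LYP-D3(BJ)/def2-SVP in the gas phase, beside a 6.2 kcal/mol barrier in electronic energy above the complex of the two partners at ωB97M-V/def2-TZVP//B3LYP-D3(BJ)/def2-SVP in the gas phase. The path runs in one stage.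

Past the saddle point, the same four atoms C6, C4, C2 and O3 are the ones to look at again. At 99% of the stretch of the path in which the bonds change the electronic energy at B3LYP-D3(BJ)/def2-SVP in the gas phase is 42.5 kcal/mol below the complex of the two partners, with C6-C4 at 1.55 Å (bond order 0.96), C2-O3 at 1.60 Å (0.85). The point at 99% of that stretch is not the path's end: its energy stands 8.0 kcal/mol above the minimum at the product end of the path. The step has a -50.5 kcal/mol reaction energy in electronic energy between the minima at the two ends of the path at B3LYP-D3(BJ)/def2-SVP in the gas phase. For steps of this kind the more reliable ωB97M-V/def2-TZVP puts the reaction energy about 7 kcal/mol lower than B3LYP-D3(BJ)/def2-SVP does, which would make it about -58 kcal/mol for this step.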